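I look at `C#[C:6]/[N:1]=[C:4](/N)[NH:8]C` and retell what a forecaster who saw only the structures made of it. The forecaster thought first of a four-membered ring of reacting atoms. It reasoned that such a ring would overlap poorly, so the barrier should be high. The forecaster argued that three things should soften it. The migrating carbon was thought to accept the incoming nitrogen lone pair while the old bond was still partly there. The amino group was expected to push electron density toward the developing nitrile. The methyl group was expected to make its nitrogen a stronger donor. The forecaster concluded that the old bond to the migrating carbon would be stretched but not yet broken, and that the new bond would be of comparable length. It reasoned that the transition state should be central.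

Now I read the structures myself. In the reactant C6 is bonded to N1. N1 is doubly bonded to C4. C4 carries an amino group and N8, and N8 carries a methyl group. The products are `C#[C:6][NH:8]C` and `N[C:4]#[N:1]`. I commit to the bond list. N8-C6 forms. N1-C6 breaks. N8-C4 breaks. The atoms C6, N1, C4 and N8 make the ring of four at the saddle point.

I ask about distances in that ring. The calculation gives lengths of 1.47 Å for N8-C6 and 1.99 Å for N1-C6 and 1.61 Å for N8-C4 at the transition state. I set the two bonds at C6 side by side: N8-C6 at the transition state, 1.47 Å, is shorter than N1-C6, 1.99 Å.

Next I ask how much bonding is there. A word on the meaning of these quantities: the bond orders are of Wiberg's kind, in the IAO basis and the charges are IAO charges, at B3LYP-D3(BJ)/def2-SVP on the data set's geometries. The calculation gives a bond order of 0.91 for N8-C6 at the transition state, a bond order of 0.37 for N1-C6 and a bond order of 0.69 for N8-C4. The link inside the nitrile fragment shows a bond order of 2.06 for C4-N1. On how far each has come: N8-C6 stands at 77% of its change in bond order, and N1-C6 stands at 70% of its change in bond order. For the third bond, N8-C4 stands at 39% of its change in bond order. I note two facts about that third bond: at the transition state, N8-C6 is further along than N8-C4, and at the transition state, N1-C6 is further along than N8-C4. As an average, the three forming and breaking bonds have made 62% of their change in bond order on average at the transition state.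

Now I need energies. The convention comes before them: energies are given in electronic energy at B3LYP-D3/TZVP in the gas phase, unless something else is named, and a barrier is counted from the reactant as the data set optimised it on its own. The RGD1 data set reports no path followed from this saddle point at a DFT level; it assigned the saddle point to this reaction with a trained classifier; the energies, at B3LYP-D3/TZVP, are the set's own, and the bond orders and charges are ours, at B3LYP-D3(BJ)/def2-SVP on the set's geometries. For the forward step the calculation gives a barrier of 85.7 kcal/mol in electronic energy at B3LYP-D3/TZVP in the gas phase (above the reactant as the data set optimised it on its own). Between the two sides it gives a reaction energy in electronic energy at B3LYP-D3/TZVP in the gas phase (between the molecules of the two sides, each as the data set optimised it on its own) that comes to 28.3 kcal/mol. For the way back it gives a 57.4 kcal/mol reverse barrier in electronic energy at B3LYP-D3/TZVP in the gas phase (above the separate products, each as the data set optimised it on its own).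

I go through the verdicts one by one. On the new bond at C6: the blind forecast of 1.90 Å for N8-C6 at the transition state was 0.43 Å too long. On the old bond at C6: the forecast of 1.92 Å for N1-C6 was 0.07 Å too short, which counts as a hit. On the position of the saddle point: the blind forecast that the transition state would be central does not hold: the saddle point is late. On the height: the blind forecast of 42.0 kcal/mol for the barrier in electronic energy at B3LYP-D3/TZVP in the gas phase (above the reactant as the data set optimised it on its own) was 43.7 kcal/mol too low.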